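How high is the barrier in this step, `s1c(nc2ccccc21)NC1S/C(C(N=1)=O)=C\c1[c:9]([cH:4][c:7](O)cc1)O.[CH3:1]>>s1c(NC2=NC(/C(=C/C3[C:9](O)[C@@H:4]([CH3:1])[C:7](O)=CC=3)S2)=O)nc2ccccc21`, and how long is the forming bond at the saddle point?

On seeing these structures, the forecaster reasoned that the methyl radical would attack C4 and give a non-aromatic ring radical. The change drawn is an addition of a small carbon radical to a carbon of a six-membered aromatic ring.

Let us follow that reasoning patiently. The forecaster pictured C4 between the two hydroxyl-bearing carbons, C7 and C9. It reasoned that the new spin should lie mainly on C7, C9 and the ring carbon para to C4. The forecaster argued that oxygen lone pairs on those positions should ease the electronic barrier relative to plain benzene. It judged the methyl radical to be nearly neutral in polarity, so it expected that effect to be small. The forecaster assumed that the vinyl-linked ring system could offer only a slight benefit, since it should sit at a nodal position of the new radical. It thought the flanking hydroxyl groups would hinder the incoming methyl radical only a little. The forecaster reasoned that giving up the aromatic ring would still leave a real electronic barrier. It argued that joining two separate species at one atmosphere would add a further cost in translational and rotational entropy. The forecaster built its free energy barrier from those two parts. The forecaster expected the step to be exothermic in enthalpy, and it concluded that the transition state should be early, with a long C4-C1 bond.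

Now we can turn to the calculation. Gas-phase free energy (Grimme's treatment of low modes, at 298 K and 1 atm) is meant, measured from the isolated molecules. Energies and geometries were computed with a neural network potential, OrbMol v2.

Let us take the energies first. The step as a whole carries a -4.1 kcal/mol reaction energy between the isolated, relaxed molecules of the two sides. The calculation gives the addition a 19.3 kcal/mol barrier. The blind forecast of 16.0 kcal/mol for the barrier lay 3.3 kcal/mol too low. The barrier rests on a single starting conformer.

Next, look at the ring itself. In the product as drawn, C4 bears a hydrogen and the methyl group, and C4-C9 and C7-C4 each drop to a single bond. The unpaired electron is drawn on C9. The optimised structures show C4-C9 at 1.39 Å at the path's start alongside a C7-C4 distance of 1.39 Å at the path's reactant end. Next to them stand a C4-C9 distance of 1.41 Å in the transition structure and a C7-C4 distance of 1.41 Å in the transition structure. Then come a C4-C9 distance of 1.49 Å at the product end of the path and a C7-C4 distance of 1.50 Å at the product end of the path.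

That leaves your second question. The new bond is C4-C1, which forms between the methyl carbon C1 and the ring carbon C4. The computed geometry of the adduct has C4-C1 of length 1.55 Å at the end of the path. The picture you asked about has C4-C1 measuring 2.19 Å in the transition structure. The forecast of 2.28 Å for C4-C1 was 0.09 Å too long. The potential was built to copy ωB97M-V in def2-TZVPD. The energy of the separated reactants was raised by four tenths of a kcal/mol, to match DFT on related steps.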